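`[BH3-:4][O+:9]=[CH2:3]`

B4 carries three hydrogens, H4 among them, and a negative formal charge; its neighbour O9 carries a positive formal charge and is double-bonded to C3, a methylene end with two hydrogens: `[BH3-:4][O+:9]=[CH2:3]>>[BH2:4][O:9][CH3:3]`. As drawn, from left to right, this step is a hydride shift from boron to carbon in the Lewis adduct of a borane and a carbonyl compound. So the reactant is borane bound through B4 to the oxygen of formaldehyde, and the product is methoxyborane, with no formal charges anywhere. Now the atoms, one at a time. H4 passes from B4 to C3: the B4-H4 bond breaks and the H4-C3 bond forms. C3-O9 drops to a single bond. In the product, C3 is a methyl carbon with three hydrogens, B4 has two hydrogens and O9, and O9 is a neutral oxygen with two bonds.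

A solvent model enters by single points alone, on the geometries optimised in the gas phase; barriers are heights above the reactant at its lowest located minimum; barriers are told in electronic energy, at B3LYP-D3(BJ)/def2-SVP. This step's barrier stands at 19.5 kcal/mol in a conductor-like polarizable continuum model of acetonitrile and at 19.7 kcal/mol in the SMD (solvation model based on density) continuum model of acetonitrile: the change of model shifts the barrier by +0.2 kcal/mol. With 257 steps of this class counted, the shifts centre on a median of +0.6 kcal/mol, with eight of ten inside +0.3 kcal/mol to +0.8 kcal/mol; this step, itself counted, lies below that span. Should a further step of the class come up, add 0.6 kcal/mol to the value in the conductor-like model of acetonitrile, and the result estimates that step's barrier in the SMD model of acetonitrile, the margin being 0.3 kcal/mol (so far does the span reach from its median); no error of a continuum model is in that margin, only the spread of the shift. On the present step 19.5 kcal/mol plus 0.6 kcal/mol comes out at 20.1 kcal/mol; the calculation in the SMD model of acetonitrile gives 19.7 kcal/mol, so that 0.4 kcal/mol lies between the two, outside the margin; had nothing been added, only 0.2 kcal/mol would lie between the two: this step is served better without the rule.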